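The bonds we have to make and break stand in this drawing: `CN(C)[C:4](=[S:1])[O:7][CH2:9]/[CH:8]=[CH:3]/C(=O)C(F)(F)F>>CN(C)[C:4]([S:1][C@H:3](C(=O)C(F)(F)F)[CH:8]=[CH2:9])=[O:7]`. S1-C3 forms and O7-C9 breaks. In the same step, S1-C4 drops to a single bond, C4-O7 rises to a double bond, C9-C8 rises to a double bond and C8-C3 drops to a single bond.

As drawn, from left to right, this step is a [3,3] rearrangement of an O-allylic thiono compound to the S-allylic thiolo compound, drawn as one step.

Let us read the two ends once more. In the reactant, C4 carries S1, O7 and the dimethylamino group, and C3 carries the carbonyl group with its trifluoromethyl group. In the product, S1 is bonded to C3 and C9 is a methylene end. At the saddle point the reacting atoms form a ring of six atoms, in a chair.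

We optimise the saddle point and the minima on both sides at B3LYP-D3(BJ)/def2-SVP, in the gas phase, and every other level here is a single point on those geometries. How high is the saddle point at each level? How far does that number differ from one level to the next? Where does the product lie?

We settle the convention on the board: unless something else is named, barriers are counted from the reactant at its lowest located minimum and given in electronic energy, in the gas phase, at B3LYP-D3(BJ)/def2-SVP.

We begin with the shifts, taking the three levels that share a functional, one basis set after another, and then the remaining level. From B3LYP-D3(BJ)/def2-SVP to M06-2X/6-31G(d)//B3LYP-D3(BJ)/def2-SVP the barrier, counted from the reactant at its lowest located minimum, rises by 7.9 kcal/mol; both barriers are in electronic energy in the gas phase. With the next basis set, from B3LYP-D3(BJ)/def2-SVP to M06-2X/6-311+G(d,p)//B3LYP-D3(BJ)/def2-SVP the barrier, counted from the reactant at its lowest located minimum, rises by 6.9 kcal/mol; both barriers are in electronic energy in the gas phase. With the third, from B3LYP-D3(BJ)/def2-SVP to M06-2X/def2-TZVP//B3LYP-D3(BJ)/def2-SVP the barrier, counted from the reactant at its lowest located minimum, rises by 7.8 kcal/mol; both barriers are in electronic energy in the gas phase. For the remaining level, from B3LYP-D3(BJ)/def2-SVP to PBE0-D3(BJ)/def2-TZVP//B3LYP-D3(BJ)/def2-SVP the barrier, counted from the reactant at its lowest located minimum, rises by 3.5 kcal/mol; both barriers are in electronic energy in the gas phase.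

Now we write down the barriers themselves, in the same order. The geometry's own level carries a barrier of 29.4 kcal/mol at B3LYP-D3(BJ)/def2-SVP in the gas phase, in electronic energy, above the reactant at its lowest located minimum. Beneath it we write a barrier of 37.3 kcal/mol at M06-2X/6-31G(d)//B3LYP-D3(BJ)/def2-SVP in the gas phase, in electronic energy, above the reactant at its lowest located minimum. Then comes a barrier of 36.3 kcal/mol at M06-2X/6-311+G(d,p)//B3LYP-D3(BJ)/def2-SVP in the gas phase, in electronic energy, above the reactant at its lowest located minimum. The next line on the board holds a barrier of 37.2 kcal/mol at M06-2X/def2-TZVP//B3LYP-D3(BJ)/def2-SVP in the gas phase, in electronic energy, above the reactant at its lowest located minimum. We close the column with a barrier of 32.9 kcal/mol at PBE0-D3(BJ)/def2-TZVP//B3LYP-D3(BJ)/def2-SVP in the gas phase, in electronic energy, above the reactant at its lowest located minimum.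

For the product we go through the levels again. The geometry's own level carries a reaction energy of -5.8 kcal/mol at B3LYP-D3(BJ)/def2-SVP in the gas phase, in electronic energy, between the reactant and the product, each at its lowest located minimum. Beneath it we write a reaction energy of -4.5 kcal/mol at M06-2X/6-31G(d)//B3LYP-D3(BJ)/def2-SVP in the gas phase, in electronic energy, between the reactant and the product, each at its lowest located minimum. Then comes a reaction energy of -6.8 kcal/mol at M06-2X/6-311+G(d,p)//B3LYP-D3(BJ)/def2-SVP in the gas phase, in electronic energy, between the reactant and the product, each at its lowest located minimum. The next line holds a reaction energy of -6.6 kcal/mol at M06-2X/def2-TZVP//B3LYP-D3(BJ)/def2-SVP in the gas phase, in electronic energy, between the reactant and the product, each at its lowest located minimum. The column closes with a reaction energy of -7.5 kcal/mol at PBE0-D3(BJ)/def2-TZVP//B3LYP-D3(BJ)/def2-SVP in the gas phase, in electronic energy, between the reactant and the product, each at its lowest located minimum.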